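Bonds to break in `C[C:8]1=[C:3](Br)[CH2:4][O:6][S@@:7](=O)[CH2:5]1>>C[C:8]([C:3](Br)=[CH2:4])=[CH2:5].O=[S:7]=[O:6]`: C5-S7 and C4-O6. No new bond forms between atoms that were unbonded; the drawing just moves double bonds around.

Reading the reactant: C8, C3, C4, O6, S7 and C5 make up a six-membered ring as drawn. C3 carries the bromine, C8 the methyl group, and S7 has its second oxygen outside the ring. C8-C3 is the double bond of the ring, and on the product side it drops to a single bond. C5-C8 rises to a double bond, and so does C3-C4. O6-S7 rises to a double bond as well. So the ring opens into a diene with C4 and C5 as its methylene ends, and S7 leaves with both oxygens.

As drawn, from left to right, this step is a retro-hetero-Diels-Alder loss of sulfur dioxide from a sultine to a diene.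

The saddle point and the minima on both sides were optimised at B3LYP-D3(BJ)/def2-SVP, and the other two levels are single points on those geometries. At the saddle point the reacting atoms form a ring of six atoms, exo. How high is the barrier at the geometry's own level? What do the two single-point levels give for this same saddle point? And how far does each one sit from the geometry's own number?

Convention for these notes: unless something else is named, barriers are counted from the reactant at its lowest located minimum and given in electronic energy, in the gas phase, at B3LYP-D3(BJ)/def2-SVP. The geometry's own level has a barrier that comes to 22.9 kcal/mol above the reactant at its lowest located minimum, in electronic energy at B3LYP-D3(BJ)/def2-SVP in the gas phase. For the first single point, the step shows a barrier that comes to 28.6 kcal/mol above the reactant at its lowest located minimum, in electronic energy at M06-2X/def2-TZVP//B3LYP-D3(BJ)/def2-SVP in the gas phase. The second single point carries a barrier that comes to 24.9 kcal/mol above the reactant at its lowest located minimum, in electronic energy at PBE0-D3(BJ)/def2-TZVP//B3LYP-D3(BJ)/def2-SVP in the gas phase.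

Now the two ends of the path, with the diene and sulfur dioxide as separate molecules, in the same order of levels. The geometry's own level has a reaction energy that comes to 18.3 kcal/mol between the separate, relaxed molecules of the two sides, in electronic energy at B3LYP-D3(BJ)/def2-SVP in the gas phase. The first single point brings a reaction energy that comes to 14.1 kcal/mol between the separate, relaxed molecules of the two sides, in electronic energy at M06-2X/def2-TZVP//B3LYP-D3(BJ)/def2-SVP in the gas phase. The second one brings a reaction energy that comes to 16.7 kcal/mol between the separate, relaxed molecules of the two sides, in electronic energy at PBE0-D3(BJ)/def2-TZVP//B3LYP-D3(BJ)/def2-SVP in the gas phase.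

Back to the saddle point, for the shifts in the barrier, again level by level. For the first single point, with B3LYP-D3(BJ)/def2-SVP as the reference, M06-2X/def2-TZVP//B3LYP-D3(BJ)/def2-SVP gives a barrier, counted from the reactant at its lowest located minimum, that is 5.7 kcal/mol higher, in electronic energy in the gas phase. And for the second, with B3LYP-D3(BJ)/def2-SVP as the reference, PBE0-D3(BJ)/def2-TZVP//B3LYP-D3(BJ)/def2-SVP gives a barrier, counted from the reactant at its lowest located minimum, that is 2.0 kcal/mol higher, in electronic energy in the gas phase.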